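The question: how high is the barrier of `C[C:7]#[N+:9][CH2-:5].FC(F)(F)[C:1]1=[CH:2]CCCC1>>C[C:7]1=[N:9][CH2:5][C@:1]2(C(F)(F)F)CCCC[C@H:2]12`, and what do the forming bonds look like at the transition state? The forecaster could see the structures and the bonds that change, and it saw no number of the calculation. The step drawn here, read from left to right, is a 1,3-dipolar cycloaddition of a nitrile ylide to an alkene. Partner A is `[CH2-:5][N+:9]#[C:7]C`, which bears C5, C7 and N9, and partner B is `FC(F)(F)[C:1]1=[CH:2]CCCC1`, which bears C1 and C2. In partner A, N9 stands between C5, the methylene end, and C7, the nitrile carbon that carries a methyl group. In partner B, C1 carries the trifluoromethyl group and C2 carries a hydrogen, and the two share the double bond of a six-membered ring. Two bonds form, C7-C2 and C5-C1, and C2-C1 drops to a single bond. The product holds a five-membered ring with a carbon-nitrogen double bond, fused to the six-membered ring.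

The forecaster reasoned that partner A would be a strongly nucleophilic dipole with its highest occupied orbital concentrated on C5, but it probably mistook the end, since in such a nitrile ylide that orbital is usually larger on C7. The forecaster reasoned that the trifluoromethyl group would make the alkene electron-poor, and it reasoned that the dipole's filled orbital would donate into the alkene's empty orbital. The forecaster expected from this an early transition state. The forecaster argued that two things would push the barrier up. A carbon bearing the trifluoromethyl group and a ring carbon would be hard to reach, and the alkene's empty orbital should be larger on C2 than on C1. The forecaster concluded that this regiochemistry would be the less easy of the two, and that its barrier would stand raised on both counts. The forecaster expected C5-C1 to be the shorter forming bond at the transition state, because on its premise about the dipole the main orbital interaction would run through C5. The forecaster expected C7-C2 to stay the longer one, since on the same, probably mistaken, premise C7 would be the less nucleophilic end.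

The height of the climb comes up for answer now. What follows is electronic energy with zero-point energy at B3LYP-D3(BJ)/def2-TZVP on geometries from B3LYP-D3(BJ)/def2-SVP in the gas phase, with each barrier counted from the separated molecules, wherever nothing else is named. The saddle point has a single imaginary frequency of 313i cm-1. The calculation gives a 3.2 kcal/mol barrier at B3LYP-D3(BJ)/def2-SVP in the gas phase, in electronic energy, above the separated molecules. The height to judge is a 7.3 kcal/mol barrier at B3LYP-D3(BJ)/def2-TZVP//B3LYP-D3(BJ)/def2-SVP in the gas phase, in electronic energy with zero-point energy, above the separated molecules. The blind forecast of 11.0 kcal/mol for the barrier in electronic energy with zero-point energy above the separated molecules at B3LYP-D3(BJ)/def2-TZVP//B3LYP-D3(BJ)/def2-SVP in the gas phase proved 3.7 kcal/mol too high. Beyond the saddle point the path ends in the product, with a -57.5 kcal/mol reaction energy at B3LYP-D3(BJ)/def2-TZVP//B3LYP-D3(BJ)/def2-SVP in the gas phase, in electronic energy with zero-point energy, between the separate, relaxed molecules of the two sides.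

Now the geometry of the forming bonds. The optimised structure has C7-C2 at 2.36 Å at the transition state. The forecast of 2.50 Å for C7-C2 proved 0.14 Å too long, which counts as a hit. The second new bond appears as C5-C1 at 2.55 Å. The forecast of 2.30 Å for C5-C1 proved 0.25 Å too short. The guess that C5-C1 would be the shorter forming bond and C7-C2 the longer did not hold. Next come C7-C2 at 1.53 Å at the product end of the path and C5-C1 at 1.56 Å. The imaginary mode divides its motion between the two: C7-C2 makes up 40% of the stretching of the two forming bonds in the imaginary mode, and C5-C1 makes up 60% of the stretching of the two forming bonds in the imaginary mode.

The saddle point can also be split by partner. The electronic distortion energy of partner B at B3LYP-D3(BJ)/def2-SVP in the gas phase, 7.6 kcal/mol, is smaller than that of partner A, 10.7 kcal/mol. Against these stands an electronic interaction energy of -15.0 kcal/mol between the two distorted partners at the transition state at B3LYP-D3(BJ)/def2-SVP in the gas phase. By bond order is meant the Wiberg bond order in the IAO basis, by charge the IAO charge, at B3LYP-D3(BJ)/def2-SVP. At the same point, partner A has given up 0.15 e of charge at the transition state, and partner B has taken up 0.15 e of charge at the transition state. Among the separated partners, the gap from the HOMO of partner A to the LUMO of partner B at B3LYP-D3(BJ)/def2-SVP, 5.0 eV, is smaller than the gap from the HOMO of partner B to the LUMO of partner A at B3LYP-D3(BJ)/def2-SVP, 7.2 eV.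

How far have the bonds come at the saddle point? The new bonds stand at a bond order of 0.26 for C7-C2 at the transition state and a bond order of 0.21 for C5-C1. Among the bonds already present, the structure shows a bond order of 1.59 for C2-C1 and a bond order of 1.45 for C5-N9. C7-C2 has covered 26% of the way to its product bond order, and C5-C1 has covered 22% of the way to its product bond order. At the transition state, C7-C2 and C5-C1 are about equally far along. Along the path the bonds change in one stage. The two forming bonds have made 24% of their change in bond order on average at the transition state. The blind forecast that the transition state would be early holds: the saddle point is early. For steps of this kind the more reliable ωB97M-V/def2-TZVP puts the reaction energy about 12 kcal/mol lower than B3LYP-D3(BJ)/def2-TZVP does, which would make it about -70 kcal/mol with zero-point energy for this step.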